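`[CH:9]#[N+:1][CH2-:7].CCC[C:2]#[N:3]>>CCC[C:2]1=[N:3][CH2:7][N:1]=[CH:9]1`

`C[C:9]#[N+:1][CH2-:7].CCC[C:2]#[N:3]>>CCC[C:2]1=[N:3][CH2:7][N:1]=[C:9]1C`

The pair shown is made of two reactions of a single class: from left to right as drawn, a 1,3-dipolar cycloaddition of a nitrile ylide to a cyano group each time.

The single change between the two structures is the group on C9: a hydrogen atom in the hydrogen member, a methyl group in the methyl member. On both sides of each reaction that group sits directly on C9, an atom whose bonds change. The left-hand side of each reaction holds two molecules: the nitrile ylide, a chain of C9, N1 and C7 with a positive formal charge on N1 and a negative one on the methylene end C7, and butanenitrile, with its cyano group C2 and N3. The right-hand side holds one molecule, a five-membered ring. Its ring atoms are C2, N3, C7, N1 and C9. This molecule has two bonds that the left-hand side lacks: C9-C2 and C7-N3. Gone are both triple bonds and the formal charges: C2-N3 is a double bond on the right-hand side, and N1 and C9 are joined by a double bond there.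

Both reaction energies are defined alike: the difference between the separate, relaxed molecules of the two sides, with the left-hand side subtracted; the reaction energies compared are electronic ones, for the gas phase; which member has the lower, that is the more negative, reaction energy is said only for differences above 1.0 kcal/mol; the same structures, those optimised at B3LYP-D3(BJ)/def2-SVP, are used at both levels. At B3LYP/def2-SVP, -55.1 kcal/mol is computed as the reaction energy of the hydrogen member, -55.5 kcal/mol as that of the methyl member; the two differ by 0.4 kcal/mol: too close to call. For the reaction energy at B3LYP-D3(BJ)/def2-SVP the calculation returns -59.9 kcal/mol for the hydrogen member and -61.5 kcal/mol for the methyl member; the difference comes to 1.6 kcal/mol, and the lower value belongs to the methyl member. On paper, the methyl member's reaction forwards and the hydrogen member's backwards add up to an exchange, whose energy is the methyl member's reaction energy less the hydrogen member's. The hydrogen member's reaction energy shifts by -4.8 kcal/mol between B3LYP/def2-SVP and B3LYP-D3(BJ)/def2-SVP; the methyl member's shifts by -6.0 kcal/mol; the difference between the two changes by 1.2 kcal/mol, from -0.4 kcal/mol to -1.6 kcal/mol. For 38 pairs from 30 reactions of the class, the median shift of a reaction energy is 6.1 kcal/mol in size, the median change of a difference 0.9 kcal/mol; eight in ten differences change by 1.8 kcal/mol or less; of 31 pairs with a lower member at B3LYP/def2-SVP, that member is still the lower at B3LYP-D3(BJ)/def2-SVP in 21, the other one in 1, and the call is too close in 9; this pair was itself counted. Looking ahead to the next pair of this class, estimate the difference at B3LYP-D3(BJ)/def2-SVP by the one at B3LYP/def2-SVP; eight times out of ten the two lie within 1.8 kcal/mol; the lower member stays the lower in 21 of 31 pairs that can be ranked; the 0.9 kcal/mol of a difference compares with 6.1 kcal/mol for a reaction energy on its own: at least double; the 1.8 kcal/mol reflects how the differences scatter, not how accurate either level is. The rule, applied to this pair, misses by 1.2 kcal/mol, within the 1.8 kcal/mol allowed; no ranking can be given at B3LYP/def2-SVP; at B3LYP-D3(BJ)/def2-SVP the methyl member is the lower.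

How often such an estimate holds was counted on some computed cases of the class; for further cases it may hold less often.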